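Exam question: for the step `COC(=O)c1cc[c:9](=[O:8])[nH:5]c1.[OH2:1]>>COC(=O)c1cc[c:9]([OH:8])[n:5]c1.[OH2:1]`, which bonds change, what does the transition state look like, and how high is the barrier?

Which hydrogen ends up on O8, and from which atom does it come?

The step drawn here, read from left to right, is a tautomerisation by a 1,3-proton shift over one relay molecule.

Partner A is `COC(=O)c1cc[c:9](=[O:8])[nH:5]c1`, which bears N5, H5, O8 and C9, and partner B is `[OH2:1]`, which bears O1 and H1.

The labels settle the bookkeeping. In partner A, N5 carries H5 and C9 carries O8 as a carbonyl oxygen, and the ester group stands on a ring carbon two bonds from N5. On the product side N5 has no hydrogen, O8 carries the former H1 and O1 carries the former H5. So the hydrogen that reaches O8 is H1, which began on O1, and the hydrogen that leaves N5 is H5, which settles on O1. Two bonds form, H5-O1 and O8-H1, and two break, H5-N5 and O1-H1. C9-O8 drops to a single bond in the same step.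

Several things stay open from the drawing alone. Do these changes pass through an intermediate, or over a single saddle point? How far has each bond come at that saddle point? Which partner gives up electrons?

Bond orders are Wiberg bond orders in the IAO basis and charges are IAO charges, at B3LYP-D3(BJ)/ma-def2-SVP (with p functions on hydrogen). On the computed path, the path runs in one stage, and the saddle point is central. The optimised structure at the saddle point has a single imaginary frequency of 1523i cm-1. The two bonds that must break start out with H5-N5 at 1.03 Å at the reactant end of the path and O1-H1 at 0.98 Å. Across the relay, the saddle point then has lengths of 1.17 Å for H5-O1 and 1.27 Å for O8-H1 and 1.35 Å for H5-N5 and 1.18 Å for O1-H1 at the transition state.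

How far has each of them come? The pair of bonds to H5 shows a bond order of 0.47 for H5-O1 and a bond order of 0.41 for H5-N5. H5-O1 has covered 58% of the way to its product bond order, and H5-N5 has covered 57% of the way to its product bond order. The pair of bonds to H1 shows a bond order of 0.39 for O8-H1 and a bond order of 0.48 for O1-H1. O8-H1 has covered 47% of the way to its product bond order, and O1-H1 has covered 46% of the way to its product bond order. Along the path O8-H1 and O1-H1 change together. The link between C9 and O8 has a bond order of 1.31 for C9-O8 at the transition state. On average the four forming and breaking bonds stand at 52% of their change in bond order, and the step has a synchronicity of 0.93 at the transition state.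

Now the electrons: does partner B give to partner A, or the reverse? The gap from the HOMO of partner B to the LUMO of partner A at B3LYP-D3(BJ)/ma-def2-SVP (with p functions on hydrogen), 7.1 eV, is smaller than the gap from the HOMO of partner A to the LUMO of partner B at B3LYP-D3(BJ)/ma-def2-SVP (with p functions on hydrogen), 7.9 eV. At the saddle point, partner B has given up 0.06 e of charge at the transition state, and partner A has taken up 0.06 e of charge at the transition state. O1 carries a charge of -0.76 e on O1 at the reactant end of the path and a charge of -0.66 e on O1 at the transition state.

How high is the climb, and where does the step end? For the answer, read every energy as electronic energy at ωB97M-V/def2-TZVP on geometries from B3LYP-D3(BJ)/ma-def2-SVP (with p functions on hydrogen) in a conductor-like polarizable continuum model of water unless the sentence names something else, and every barrier as measured from the separated molecules; the geometries were optimised in that medium too. The calculation gives an 11.6 kcal/mol barrier at ωB97M-V/def2-TZVP//B3LYP-D3(BJ)/ma-def2-SVP (with p functions on hydrogen) in a conductor-like polarizable continuum model of water, in electronic energy, above the separated molecules. The step closes with a reaction energy of 5.0 kcal/mol at ωB97M-V/def2-TZVP//B3LYP-D3(BJ)/ma-def2-SVP (with p functions on hydrogen) in a conductor-like polarizable continuum model of water, in electronic energy, between the separate, relaxed molecules of the two sides.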